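Problem: for the ring opening `C[C@@H:3]1[C:1](=O)[CH2:4][CH2:7]1>>C[CH:3]=[C:1]=O.[CH2:4]=[CH2:7]`, how high is the barrier above the reactant, and which of the two breaking bonds, C3-C7 or C4-C1, is further along at the transition state? The energies at B97-D3/def2-mSVP are electronic energies in the gas phase, each side as the set optimised it, the molecules of a side together as one complex: the energies and the saddle point come from the data set of Grambow, Pattanaik and Green, which checked that the motion of the imaginary mode fits the bonds that change and reports no path followed down from the saddle point. Ours, at B3LYP-D3(BJ)/def2-SVP on the set's geometries, are the bond orders (Wiberg, IAO basis), the IAO charges and any energy named at that level.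

Solution. The reactant `C[C@H:3]1[CH2:7][CH2:4][C:1]1=O` is a four-membered ring ketone with a methyl group on C3, the ring carbon next to the carbonyl carbon C1. The products are `C[CH:3]=[C:1]=O` and `[CH2:4]=[CH2:7]`. Two opposite ring bonds have to go: C3-C7 breaks and C4-C1 breaks. The two ring bonds that remain, C3-C1 and C7-C4, are drawn single in the reactant and double in the products. The four reacting atoms form a ring of four atoms at the transition state.

What would one expect from the structures alone? The forecaster reasoned that C3 would be stabilised by the neighbouring carbonyl group and by its methyl group as C3-C7 lengthens. It reasoned that C3-C7 should therefore be stretched the furthest at the saddle point. The forecaster thought that the plain methylene carbons C4 and C7 would have nothing to support them, so that C4-C1 should be stretched to a smaller extent and keep appreciable bonding. The forecaster argued that the barrier should be high because two carbon-carbon single bonds would have to be largely given up before the new double bonds pay back.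

Now the bond lengths. The reactant ring has C3-C7 measuring 1.56 Å in the reactant and C4-C1 measuring 1.54 Å. The optimised saddle point shows C3-C7 at 2.63 Å and C4-C1 at 1.79 Å at the transition state. The forecast of 2.40 Å for C3-C7 is 0.23 Å shorter than the calculated value. For the bond to the carbonyl carbon, the forecast of 1.90 Å for C4-C1 is 0.11 Å longer than the calculated value and counts as a hit.

How far has each bond come? By bond order, C3-C7 stands at 74% of its change in bond order, and C4-C1 stands at 41% of its change in bond order. The two bonds that stay in the ring show a C3-C1 bond order of 1.42 and a C7-C4 bond order of 1.36. On the position of the saddle point, this is a central transition state.

Finally the energies. The calculation gives a 42.4 kcal/mol barrier above the reactant. On this height, the blind forecast of 57.0 kcal/mol for the barrier lies 14.6 kcal/mol over the calculated value. The step comes with a reaction energy of 23.4 kcal/mol. The way back has a reverse barrier of 19.1 kcal/mol above the products' complex.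

The answer: a barrier of 42.4 kcal/mol above the reactant at B97-D3/def2-mSVP; C3-C7 further along than C4-C1 at the transition state.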